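`Br[C:3]#[N+:4][O-:5].CC[C:7](C(=O)OC)=[CH2:9]`

Start with the bonds, everyone. Two have to be made: C3-C7 and O5-C9. Two others change as drawn: C7-C9 drops to a single bond, and C3-N4, drawn as a triple bond, is drawn as a double bond in the ring.

Which atoms are these? Look at `Br[C:3]#[N+:4][O-:5]`. C3 carries the bromine, N4 stands in the middle with a formal plus charge, and O5 sits at the other end with a formal minus charge. Now look at `CC[C:7](C(=O)OC)=[CH2:9]`. C7 is the alkene carbon that bears the ethyl group and the ester group, and C9 is the methylene end. So you join C3 to C7 and O5 to C9.

The step drawn here, read from left to right, is a 1,3-dipolar cycloaddition of a nitrile oxide to an alkene.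

What do you get? Walk round the ring of `CC[C@@:7]1(C(=O)OC)[CH2:9][O:5][N:4]=[C:3]1Br`: C7 to C3, C3 to N4, N4 to O5, O5 to C9, C9 back to C7. That is five atoms. Does any atom leave? None does: the bromine stays on C3, the ethyl and ester groups stay on C7, and the formal charges on N4 and O5 are gone from the drawing.

That leaves you with open questions. Where on the path does the transition state lie? How high is it? And do the two new bonds change together, or one after the other?

Two conventions come in here. For the energies, what follows is electronic energy at B3LYP-D3(BJ)/def2-SVP in the gas phase wherever nothing else is named, with each barrier counted from the complex of the two partners. For the bonds, charges are IAO charges and bond orders are Wiberg bond orders in the IAO basis.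

Now follow the path from the reactant end. Keep your eye on the two gaps, C3 to C7 and O5 to C9. 26% into the stretch of the path in which the bonds change, the electronic energy at B3LYP-D3(BJ)/def2-SVP in the gas phase stands at 9.9 kcal/mol above the complex of the two partners; C3-C7 is 2.38 Å long (bond order 0.17), O5-C9 is 2.31 Å long (0.19).

Where is the summit? The transition state comes at 33% of the stretch of the path in which the bonds change. And what kind of transition state is that? Judged by how far the bond changes have come, the transition state is early. How high is it? You get two figures side by side from the calculation: a 10.3 kcal/mol barrier in electronic energy above the complex of the two partners at B3LYP-D3(BJ)/def2-SVP in the gas phase, and a 13.4 kcal/mol barrier in electronic energy above the complex of the two partners at ωB97M-V/def2-TZVP//B3LYP-D3(BJ)/def2-SVP in the gas phase.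

Now your question on the two new bonds. Compare them at the summit. O5-C9 and C3-C7 are about equally far along at the transition state. What about the whole change? Along the path the bonds change in one stage. Put each bond on the same scale of the path. C3-C7 is half changed at 53% of the stretch of the path in which the bonds change, and O5-C9 is half changed at 52% of that stretch.

Go on along the path and look at the same two gaps again. 100% into the stretch of the path in which the bonds change, the electronic energy at B3LYP-D3(BJ)/def2-SVP in the gas phase stands at 32.0 kcal/mol below the complex of the two partners; C3-C7 is 1.63 Å long (bond order 0.90), O5-C9 is 1.54 Å long (0.88).

At 100% of that stretch the path is not yet at its end: the energy there lies 9.3 kcal/mol above the minimum at the product end of the path. The calculation gives a -41.3 kcal/mol reaction energy in electronic energy between the minima at the two ends of the path at B3LYP-D3(BJ)/def2-SVP in the gas phase. For steps of this kind the more reliable ωB97M-V/def2-TZVP puts the reaction energy about 10 kcal/mol lower than B3LYP-D3(BJ)/def2-SVP does, which would make it about -51 kcal/mol for this step.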